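`COC(=O)[C@@]1(CO)C[C@:8]2(C)[N:5]=[CH:2][C@H:9]1[N:6]=[N:4]2`

Start with what you can see in the drawing. C8 carries a methyl group and is bonded to N4 and N5, and a ring methylene joins it to a quaternary carbon. That quaternary carbon bears the ester group and the hydroxymethyl group, and it sits next to C9. C9 holds one hydrogen and is bonded to N6 and C2. Here is the reaction: `COC(=O)[C@@]1(CO)C[C@:8]2(C)[N:5]=[CH:2][C@H:9]1[N:6]=[N:4]2>>COC(=O)[C@@]1(CO)C[C:8](C)=[N:5][CH:2]=[CH:9]1.[N:6]#[N:4]`.

As drawn, from left to right, this step is a retro-Diels-Alder loss of dinitrogen from the bicyclic adduct of an azine and an alkene.

What changes? C8-N4 and N6-C9 break, and N4 and N6 leave as dinitrogen. C8-N5 rises to a double bond, C9-C2 rises to a double bond, and C2-N5 drops to a single bond.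

What would you expect before any calculation? The forecaster reasoned that the bicyclic frame would give way to a relaxed single ring, and it reasoned that the nitrogen-nitrogen triple bond would add its own pull. Both effects should make the step run downhill, more so than a cleavage into two ordinary organic fragments. The forecaster thought that the barrier would be set by the cost of stretching two carbon-nitrogen bonds at once before the new pi bonds had formed. It expected no extra pull from the conjugated product to ease that cost.

For the energies that come now, energies are given in electronic energy at ωB97M-V/def2-TZVP//B3LYP-D3(BJ)/def2-SVP in the gas phase, unless something else is named, and a barrier is counted from the reactant at its lowest located minimum. How high is the barrier? The calculation finds an 11.7 kcal/mol barrier in electronic energy above the reactant at its lowest located minimum at ωB97M-V/def2-TZVP//B3LYP-D3(BJ)/def2-SVP in the gas phase. The blind forecast of 30.0 kcal/mol for the barrier in electronic energy above the reactant at its lowest located minimum at ωB97M-V/def2-TZVP//B3LYP-D3(BJ)/def2-SVP in the gas phase lies 18.3 kcal/mol over the calculated value.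

Can you count from somewhere else? Move the zero and the same saddle point carries a 9.7 kcal/mol barrier in electronic energy above the minimum at the reactant end of the path at ωB97M-V/def2-TZVP//B3LYP-D3(BJ)/def2-SVP in the gas phase.

Now keep the geometries and change the method. With the saddle point and the minima on both sides kept as optimised at B3LYP-D3(BJ)/def2-SVP, the barrier in electronic energy above the reactant at its lowest located minimum in the gas phase comes to 8.9 kcal/mol at B3LYP-D3(BJ)/def2-SVP, 10.7 kcal/mol at M06-2X/6-311+G(d,p), 11.3 kcal/mol at M06-2X/6-31G(d), 11.9 kcal/mol at ωB97X-D/def2-TZVP and 11.7 kcal/mol at ωB97M-V/def2-TZVP. What does each shift amount to? Take them in turn: set against B3LYP-D3(BJ)/def2-SVP, M06-2X/6-311+G(d,p)//B3LYP-D3(BJ)/def2-SVP raises the barrier, counted from the reactant at its lowest located minimum, by 1.8 kcal/mol, both in electronic energy in the gas phase. Next, set against B3LYP-D3(BJ)/def2-SVP, M06-2X/6-31G(d)//B3LYP-D3(BJ)/def2-SVP raises the barrier, counted from the reactant at its lowest located minimum, by 2.5 kcal/mol, both in electronic energy in the gas phase. Then, set against B3LYP-D3(BJ)/def2-SVP, ωB97X-D/def2-TZVP//B3LYP-D3(BJ)/def2-SVP raises the barrier, counted from the reactant at its lowest located minimum, by 3.0 kcal/mol, both in electronic energy in the gas phase.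

What about a surrounding continuum? Going from the gas phase to the SMD (solvation model based on density) continuum model of acetonitrile at B3LYP-D3(BJ)/def2-SVP, in electronic energy, raises the barrier, counted from the reactant at its lowest located minimum, by 1.5 kcal/mol. On to the second case: going from the gas phase to the SMD (solvation model based on density) continuum model of toluene at B3LYP-D3(BJ)/def2-SVP, in electronic energy, moves the barrier, counted from the reactant at its lowest located minimum, by 0.7 kcal/mol, which counts as about the same. And for the third, going from the gas phase to a conductor-like polarizable continuum model of toluene at B3LYP-D3(BJ)/def2-SVP, in electronic energy, moves the barrier, counted from the reactant at its lowest located minimum, by 0.6 kcal/mol, which counts as about the same.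

Where does the step lead? The step has a reaction energy in electronic energy between the minima at the two ends of the path at ωB97M-V/def2-TZVP//B3LYP-D3(BJ)/def2-SVP in the gas phase that comes to -40.0 kcal/mol. The path also carries a reaction energy in electronic energy between the minima at the two ends of the path at B3LYP-D3(BJ)/def2-SVP in the gas phase that comes to -38.5 kcal/mol. The step likewise gives a reaction energy in electronic energy between the separate, relaxed molecules of the two sides at ωB97M-V/def2-TZVP//B3LYP-D3(BJ)/def2-SVP in the gas phase that comes to -36.1 kcal/mol. The blind forecast of -50.0 kcal/mol for the reaction energy in electronic energy between the separate, relaxed molecules of the two sides at ωB97M-V/def2-TZVP//B3LYP-D3(BJ)/def2-SVP in the gas phase lies 13.9 kcal/mol under the calculated value.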